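Let's start with the two carbons that carry the bridges in this bicyclic molecule. Here is the reaction as drawn: `C[C@H]1[C@H](C=O)[C@@H:8]2[CH:2]=[N:3][C@@:7]1(C)[N:5]=[N:9]2>>C[C@H]1[C@H](C=O)[CH:8]=[CH:2][N:3]=[C:7]1C.[N:9]#[N:5]`. C7 bears a methyl group and is bonded to N3, to N5 and to a ring carbon that has a methyl group of its own. C8 bears a hydrogen and is bonded to C2, to N9 and to a ring carbon that carries the formyl group. Those two ring carbons are bonded to each other, and they make up one of three bridges between C7 and C8.

What are the other two bridges? One is C2 and N3, joined by a double bond, with a hydrogen on C2. The other is N5 and N9, also joined by a double bond. Every bridge has two atoms, so each ring you can trace through the reactant has six atoms.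

Now look across the arrow. What has left? N5 and N9 go off together as `N#N`. What stays behind is `CC1=NC=C[C@@H](C=O)[C@@H]1C`, a single ring of six atoms.

Which bonds have to change for that? Two bonds break and four others change order. C7-N5 breaks, and N9-C8 breaks in the same step. That releases the whole nitrogen bridge, and N5-N9 rises to a triple bond. And in the ring that remains? C2-N3 drops to a single bond, while C7-N3 rises to a double bond and C8-C2 rises to a double bond. C7 keeps its methyl group, and the carbon next to C8 still carries the formyl group.

How high is the barrier to all of this?

Energies are electronic, at B3LYP-D3(BJ)/def2-SVP; the barrier is counted from the minimum at the reactant end of the path; each number in a solvent rests on single points at the gas-phase geometries and is set against the gas phase; 0.5 kcal/mol or less counts as about the same. In the calculation, this step has a barrier of 6.4 kcal/mol in the gas phase. Acetonitrile raises the barrier by 1.8 kcal/mol in the conductor-like model and raises it by 2.3 kcal/mol in SMD. Toluene raises the barrier by 1.0 kcal/mol in the conductor-like model and raises it by 1.0 kcal/mol in SMD. In the conductor-like model the barrier comes out 0.8 kcal/mol higher in acetonitrile than in toluene. By charge is meant the IAO charge. The labelled atoms are the two bridgehead carbons C7 and C8, the bridge nitrogens N5 and N9, and C2 and N3 of the carbon-nitrogen bridge; at them C7-N5 and N9-C8 break, C7-N3 and C8-C2 rise to double bonds, N5-N9 rises to a triple bond and C2-N3 drops to a single bond. Signs aside, the labelled atoms bear about as much charge at the transition state as at the reactant end of the path: within 0.10 e. In every 100 of the 8,461 steps computed alike whose labelled atoms bear about as much charge, signs aside, at the transition state, within 0.10 e, acetonitrile in the conductor-like model lowers the barrier in 54, raises it in 13 and leaves it about the same in 33: this step belongs to the 13 with the higher barrier; in SMD acetonitrile raises this step's barrier.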